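Let us begin with what sits on the drawing: the ketene `O=[N+]([O-])c1cccc([C:9]([CH:3]=[C:8]=[O:1])=[O:6])c1` and the alkyne `C[C:7]#[CH:4]`. In the ketene, C8 carries O1 and is joined to C3, which bears one hydrogen. C3 is joined to the acyl carbon C9, and C9 carries O6 and the nitrophenyl ring. In the alkyne, C7 carries the methyl group and C4 carries one hydrogen. We now have a chain O6, C9, C3, C8 with two open ends, and two alkyne carbons to bring to them. The fork is simply which alkyne carbon meets which end. On the substituted carbon at acyl oxygen path, O6-C7 and C8-C4 form, and we draw `C[c:7]1[cH:4][c:8](=[O:1])[cH:3][c:9](-c2cccc([N+](=O)[O-])c2)[o:6]1`. On the substituted carbon at ketene carbon path, O6-C4 and C8-C7 form, and we draw `Cc1coc(-c2cccc([N+](=O)[O-])c2)cc1=O`. Both products are drawn with a six-membered ring.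

From the structures alone, what should we look for? The forecaster reasoned that the nitrophenyl ketone would drain density from the whole conjugated unit and that C8 would engage the alkyne first. The forecaster argued that the methyl group would polarise the alkyne, with C4 as the nucleophilic end and positive character settling on C7. That pairing would join C8 to C4 and leave C7 for O6. The rival pairing would make C7 the attacking carbon, and it should leave poorly supported positive character on C4. The forecaster expected that the substituted carbon at acyl oxygen path would have the lower barrier. The forecaster judged that the two paths would stand clearly apart.

For the energies on this board, barriers are counted from the separated molecules; unless something else is named they are given in electronic energy, in the gas phase, at ωB97M-V/def2-TZVP//B3LYP-D3(BJ)/def2-SVP. The blind forecast that the substituted carbon at acyl oxygen path would have the lower barrier holds: the barrier in electronic energy above the separated molecules at ωB97M-V/def2-TZVP//B3LYP-D3(BJ)/def2-SVP in the gas phase on the substituted carbon at ketene carbon path, 24.4 kcal/mol, is higher than that on the substituted carbon at acyl oxygen path, 19.4 kcal/mol. As for the size of the gap, the blind forecast of 4.0 kcal/mol for the gap by which the substituted carbon at acyl oxygen path would lie below the other, both barriers taken in electronic energy above the separated molecules at ωB97M-V/def2-TZVP//B3LYP-D3(BJ)/def2-SVP in the gas phase, came out 1.0 kcal/mol too small, which counts as a hit.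

Now we walk each path to its saddle point, one at a time. For what comes next, by bond order is meant the Wiberg bond order in the IAO basis, by charge the IAO charge, at B3LYP-D3(BJ)/def2-SVP. We start with the new bonds on the left of the board, where the optimised structure has 2.37 Å for O6-C7 and 1.95 Å for C8-C4 at the transition state of the substituted carbon at acyl oxygen path. At the transition state of the substituted carbon at acyl oxygen path, O6-C7 is less advanced than C8-C4. On the right of the board, the optimised structure has 2.19 Å for O6-C4 and 2.08 Å for C8-C7 at the transition state of the substituted carbon at ketene carbon path. C8-C7 is further along than O6-C4 at the transition state of the substituted carbon at ketene carbon path. Looking at the pair, the transition state is early in both paths.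

Let us write the two barriers side by side once more: the barrier in electronic energy above the separated molecules at ωB97M-V/def2-TZVP//B3LYP-D3(BJ)/def2-SVP in the gas phase of the substituted carbon at acyl oxygen path lies 5.0 kcal/mol below that of the substituted carbon at ketene carbon path. In the calculation, the substituted carbon at acyl oxygen path is favoured over the substituted carbon at ketene carbon path, of the paths computed.

What differs between the two saddle points, atom by atom? We look at O6: the charge on O6 at the transition state of the substituted carbon at ketene carbon path, -0.45 e, is more positive than that at the transition state of the substituted carbon at acyl oxygen path, -0.48 e. At the ketene carbon, the charge on C8 at the transition state of the substituted carbon at ketene carbon path, 0.43 e, and that at the transition state of the substituted carbon at acyl oxygen path, 0.42 e, are about the same. The alkyne carbons come next, and the left saddle point has a charge of 0.16 e on C7 at the transition state of the substituted carbon at acyl oxygen path and a charge of -0.25 e on C4. The right saddle point has a charge of -0.07 e on C7 at the transition state of the substituted carbon at ketene carbon path and a charge of -0.06 e on C4.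

With both products drawn, the reaction energy in electronic energy between the separate, relaxed molecules of the two sides at ωB97M-V/def2-TZVP//B3LYP-D3(BJ)/def2-SVP in the gas phase on the substituted carbon at ketene carbon path, -55.1 kcal/mol, is higher than that on the substituted carbon at acyl oxygen path, -57.1 kcal/mol. One more pair of barriers belongs on the board: the barrier in electronic energy above the separated molecules at B3LYP-D3(BJ)/def2-SVP in the gas phase on the substituted carbon at ketene carbon path, 16.2 kcal/mol, is higher than that on the substituted carbon at acyl oxygen path, 11.8 kcal/mol.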